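Take the reaction as drawn, `O=[N+]([O-])/[CH:6]=[CH:5]/[CH:8]=[CH:9]\[CH:2]=[C:4]=O>>O=[N+]([O-])[C@H:6]1[C:4](=O)[CH:2]=[CH:9][CH:8]=[CH:5]1`, and look at its two ends. What sits at C6? A nitro group and one hydrogen, and C6 is double-bonded to C5. What sits at C4? An oxygen, joined by a double bond, and C2, joined by a second double bond: this end is the ketene. Between the two ends runs a chain through C5, C8, C9 and C2, with a double bond between C8 and C9.

The step drawn here, read from left to right, is a six-electron ring closure of a dienylketene to a cyclohexa-2,4-dienone.

Which bonds change? One bond forms: the new bond C4-C6 joins the two ends of the chain. C4-C2 drops to a single bond, C5-C6 drops to a single bond, and C9-C8 drops to a single bond. C2-C9 rises to a double bond, and C8-C5 rises to a double bond. What is new in the product? A ring of six carbons, in which C4 bears a ketone oxygen and C6 is a stereocentre that carries the nitro group and one hydrogen.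

Both barriers are electronic energies in the gas phase, counted from the minimum at the reactant end of the path, on geometries from B3LYP-D3(BJ)/def2-SVP.

6.9 kcal/mol at B3LYP-D3(BJ)/def2-SVP, 7.8 kcal/mol at B3LYP-D3(BJ)/def2-TZVP: this step's barrier moves by +0.9 kcal/mol between the two.

The 62 steps of its class computed alike show +1.0 kcal/mol in the median for that change, eight of ten between +0.8 kcal/mol and +1.2 kcal/mol: this step lies inside that span.

The barrier at B3LYP-D3(BJ)/def2-SVP with the class's median added came within 0.2 kcal/mol of the barrier at B3LYP-D3(BJ)/def2-TZVP in eight of ten or more of these steps: allow for as much on a next step of the class.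

With nothing added this step's barriers at B3LYP-D3(BJ)/def2-SVP and at B3LYP-D3(BJ)/def2-TZVP lie 0.9 kcal/mol apart; the class's median added gives a sum of 7.9 kcal/mol, 0.1 kcal/mol away: within the allowance.

The 62 steps counted include this step.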